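The carbons of the bonds to be made and broken carry their labels in the reaction `[H]/N=[C:2]([C:1](=O)O)/[CH:4]=[CH:3]\[CH3:6]>>N=[C:2]=[CH:4][CH:3]=[CH2:6].O=[CH:1]O`: C1-H6 on the making side, C6-H6 and C1-C2 on the breaking side, where H6 is a hydrogen that starts on C6. What changes in this step is this: a carbon-hydrogen bond forms, a carbon-carbon bond breaks, a carbon-hydrogen bond breaks, two carbon-carbon single bonds become double bonds and a carbon-carbon double bond becomes a single bond; the class of this step holds steps that start from one molecule, taken from two public data sets and computed anew, that share one pattern of such changes with it. The class takes in which changing bonds share an atom and leaves out all else in a structure; in size the members go up to 9 non-hydrogen atoms. The reactant `[H]/N=[C:2](/[CH:4]=[CH:3]\[CH3:6])[C:1](=O)O` is an open chain of five carbons. C1 is the carbon of the carboxylic acid group, with its carbonyl oxygen and its hydroxyl group. C2 is joined to C1 and C4 and carries the imine nitrogen, which bears one hydrogen. C4 and C3 share the carbon-carbon double bond, each with one hydrogen of its own, and C3 is joined to the methyl carbon C6, whose three hydrogens include H6. At the saddle point C1, C2, C4, C3, C6 and H6 form a ring of six atoms. C1-C2 breaks and C6-H6 breaks, and C1-H6 forms. C4-C3 drops to a single bond, and C2-C4 and C6-C3 each rise to a double bond. One product is formic acid, `O=[CH:1]O`, in which C1 bears the former H6 in place of C2. The other product, `[CH2:6]=[CH:3][CH:4]=[C:2]=N`, has C2 doubly bonded to both the imine nitrogen and C4, and C6 is a methylene end doubly bonded to C3. In this class one molecule passes through the saddle point; level, geometries and harmonic frequencies: B3LYP-D3(BJ)/def2-SVP, gas phase; both barriers count from the minimum at the reactant end of the path. The energy that vibrations keep at absolute zero, the zero-point energy, differs between starting point and saddle point: that difference is added to the electronic barrier. This step has an electronic barrier of 62.1 kcal/mol; with zero-point energy it stands at 57.4 kcal/mol: a correction of -4.7 kcal/mol. 30 steps of the class are counted: their median correction is -4.6 kcal/mol, and four of five run from -5.7 kcal/mol to -3.9 kcal/mol; this step's correction lies inside that range. For a further step of the class: its electronic barrier less 4.6 kcal/mol, margin 1.1 kcal/mol: enough in at least four of five counted steps. What the median correction gives here, 57.5 kcal/mol, misses the computed 57.4 kcal/mol by 0.1 kcal/mol: inside the margin.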